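The bonds to be made in `C[C:4]#[N+:2][O-:8].C/[N:7]=[CH:1]/CCC#N>>C[C:4]1=[N:2][O:8][C@@H:1](CCC#N)[N:7]1C` are C4-N7 and O8-C1, and no bond has to break. As drawn, from left to right, this step is a 1,3-dipolar cycloaddition of a nitrile oxide to an imine. What else has to change? N7-C1 drops to a single bond, and C4-N2, triple as drawn on the left, stands double in the product. The drawn product closes a five-membered ring through C4, N2, O8, C1 and N7, with a methyl group on C4 and on N7 and the chain ending in the cyano group on C1.

At the saddle point the reacting atoms form a ring of five atoms. That structure and the minima on both sides were optimised at B3LYP-D3(BJ)/def2-SVP in the gas phase, and every other level here is a single point on those geometries. A sceptic needs two things before accepting any figure. How high is the barrier at the geometry's own level? And how far does that figure differ at other levels?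

What follows is electronic energy at B3LYP-D3(BJ)/def2-SVP in the gas phase, with each barrier counted from the separated molecules, wherever nothing else is named. The climb from the two molecules comes to a 7.0 kcal/mol barrier in electronic energy above the separated molecules at B3LYP-D3(BJ)/def2-SVP in the gas phase. Across the whole step stands a -41.7 kcal/mol reaction energy in electronic energy between the separate, relaxed molecules of the two sides at B3LYP-D3(BJ)/def2-SVP in the gas phase.

Is that barrier a figure for the saddle point alone, or for the level too? Take B3LYP/def2-SVP on the same structures. Here the climb is a 13.9 kcal/mol barrier in electronic energy above the separated molecules at B3LYP/def2-SVP//B3LYP-D3(BJ)/def2-SVP in the gas phase, and the whole step carries a -35.3 kcal/mol reaction energy in electronic energy between the separate, relaxed molecules of the two sides at B3LYP/def2-SVP//B3LYP-D3(BJ)/def2-SVP in the gas phase. From B3LYP-D3(BJ)/def2-SVP to B3LYP/def2-SVP//B3LYP-D3(BJ)/def2-SVP the barrier, counted from the separated molecules, rises by 6.9 kcal/mol; both barriers are in electronic energy in the gas phase.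

What of another functional with another basis set? The calculation has a 13.0 kcal/mol barrier in electronic energy above the separated molecules at M06-2X/def2-TZVP//B3LYP-D3(BJ)/def2-SVP in the gas phase, beside a -44.0 kcal/mol reaction energy in electronic energy between the separate, relaxed molecules of the two sides at M06-2X/def2-TZVP//B3LYP-D3(BJ)/def2-SVP in the gas phase. From B3LYP-D3(BJ)/def2-SVP to M06-2X/def2-TZVP//B3LYP-D3(BJ)/def2-SVP the barrier, counted from the separated molecules, rises by 6.0 kcal/mol; both barriers are in electronic energy in the gas phase.

A further level on that basis set is PBE0-D3(BJ)/def2-TZVP. For the climb it yields a 9.4 kcal/mol barrier in electronic energy above the separated molecules at PBE0-D3(BJ)/def2-TZVP//B3LYP-D3(BJ)/def2-SVP in the gas phase, and for the whole step a -45.0 kcal/mol reaction energy in electronic energy between the separate, relaxed molecules of the two sides at PBE0-D3(BJ)/def2-TZVP//B3LYP-D3(BJ)/def2-SVP in the gas phase. From B3LYP-D3(BJ)/def2-SVP to PBE0-D3(BJ)/def2-TZVP//B3LYP-D3(BJ)/def2-SVP the barrier, counted from the separated molecules, rises by 2.4 kcal/mol; both barriers are in electronic energy in the gas phase.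

What does the remaining level give? The saddle point stands at a 10.7 kcal/mol barrier in electronic energy above the separated molecules at ωB97X-D/6-311+G(d,p)//B3LYP-D3(BJ)/def2-SVP in the gas phase, and the step as a whole at a -44.8 kcal/mol reaction energy in electronic energy between the separate, relaxed molecules of the two sides at ωB97X-D/6-311+G(d,p)//B3LYP-D3(BJ)/def2-SVP in the gas phase. From B3LYP-D3(BJ)/def2-SVP to ωB97X-D/6-311+G(d,p)//B3LYP-D3(BJ)/def2-SVP the barrier, counted from the separated molecules, rises by 3.7 kcal/mol; both barriers are in electronic energy in the gas phase.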